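A: Two bonds at silicon are at stake in `C[SiH:7](C)[CH2:5]/[CH:6]=[CH:1]/c1ccc(C#N)cc1>>C[SiH:7](C)[C@H:1](c1ccc(C#N)cc1)[CH:6]=[CH2:5]`: Si7-C5 breaks and Si7-C1 forms.

B: Si7 carries two methyl groups and one hydrogen on both sides of the arrow. On the left it sits on C5, the methylene end of the chain; on the right it sits on C1.

A: C1 is the carbon that bears the benzene ring with its cyano group, on both sides of the arrow. The silicon moves from one end of the three-carbon chain C5, C6, C1 to the other.

A: As drawn, from left to right, this step is a 1,3-silyl shift of an allylsilane.

B: The double bond has to move as well. C6-C1 drops to a single bond, and C5-C6 rises to a double bond.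

A: On the right, C1 carries four different groups: a hydrogen, the silicon, the ring and the vinyl group made up of C6 and C5.

B: Open are the order of the two silicon bonds, the place of the transition state and the height of the climb.

A: For the numbers, energies are given in electronic energy at B3LYP-D3(BJ)/def2-SVP in the gas phase, unless something else is named, and a barrier is counted from the minimum at the reactant end of the path. For the bonds, by bond order is meant the Wiberg bond order in the IAO basis.

B: Then I look at Si7 and its contacts to C5 and C1.

A: In the calculation, 1% into the stretch of the path in which the bonds change, the electronic energy at B3LYP-D3(BJ)/def2-SVP in the gas phase stands at 21.9 kcal/mol above the minimum at the reactant end of the path; Si7-C1 is 2.88 Å long (bond order 0.03), Si7-C5 is 1.95 Å long (0.76).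

B: Do Si7-C5 and Si7-C1 change together or one after the other?

A: Along the path Si7-C5 changes before Si7-C1. In numbers, Si7-C5 is half changed at 34% of the stretch of the path in which the bonds change, and Si7-C1 is half changed at 71% of that stretch.

B: Where does the transition state lie?

A: The transition state lies at 55% of that stretch. Judged by how far the bond changes have come, the transition state is central. For the pair at silicon, at the transition state, Si7-C1 is less advanced than Si7-C5. As for the profile, the path has a single stage.

B: How high is that climb?

A: The climb comes out as a 46.2 kcal/mol barrier in electronic energy above the minimum at the reactant end of the path at B3LYP-D3(BJ)/def2-SVP in the gas phase. Beside it stands a 46.5 kcal/mol barrier in electronic energy above the minimum at the reactant end of the path at ωB97M-V/def2-TZVP//B3LYP-D3(BJ)/def2-SVP in the gas phase.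

B: Back to Si7, then. How do Si7-C1 and Si7-C5 stand further along the path?

A: 51% into the stretch of the path in which the bonds change, the electronic energy at B3LYP-D3(BJ)/def2-SVP in the gas phase stands at 46.1 kcal/mol above the minimum at the reactant end of the path; Si7-C1 is 2.44 Å long (bond order 0.17), Si7-C5 is 2.46 Å long (0.21). The point at 51% of that stretch is not the path's end: its energy stands 40.4 kcal/mol above the minimum at the product end of the path. The calculation gives a reaction energy of 5.7 kcal/mol in electronic energy between the minima at the two ends of the path at B3LYP-D3(BJ)/def2-SVP in the gas phase.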